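`O[CH:7]=[CH2:6].N[CH2:3][CH:1]=O`

Start with the ring of four atoms at the saddle point: C7, C6, C1 and C3. Which bonds change there? C7-C3 forms, C6-C1 forms, C3-C1 breaks, and C7-C6 drops to a single bond. Now look at the two molecules that meet. In `[CH2:6]=[CH:7]O`, C7 carries the hydroxyl group and C6 is the methylene end. In `N[CH2:3][CH:1]=O`, C3 carries the amino group and C1 is the aldehyde carbon. What do you get from them? You get `N[CH2:3][CH:7](O)[CH2:6][CH:1]=O`, a chain in which the pair C7 and C6 stands between C3 and C1, with the aldehyde group still on C1.

The saddle point and the minima on both sides were optimised at B3LYP-D3(BJ)/def2-SVP. Every other level you meet here is a single point on those geometries. How high is this saddle point at the geometry's own level? And what do the other levels give for it? Unless something else is named, an energy here is an electronic energy at B3LYP-D3(BJ)/def2-SVP in the gas phase, and a barrier is counted from the separated molecules. The calculation gives a barrier in electronic energy above the separated molecules at B3LYP-D3(BJ)/def2-SVP in the gas phase that comes to 53.5 kcal/mol.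

Now take the dispersion term away and keep the basis set. That single point yields a barrier in electronic energy above the separated molecules at B3LYP/def2-SVP//B3LYP-D3(BJ)/def2-SVP in the gas phase that comes to 58.8 kcal/mol. Next, change both the functional and the basis set. This single point yields a barrier in electronic energy above the separated molecules at ωB97M-V/def2-TZVP//B3LYP-D3(BJ)/def2-SVP in the gas phase that comes to 58.3 kcal/mol.

What separates each of these from the geometry's own level? Take the dispersion term to begin with: at B3LYP-D3(BJ)/def2-SVP, in electronic energy, the D3(BJ) dispersion term lowers the barrier, counted from the separated molecules, by 5.3 kcal/mol. And for the other single point, going from B3LYP-D3(BJ)/def2-SVP to ωB97M-V/def2-TZVP//B3LYP-D3(BJ)/def2-SVP, in electronic energy in the gas phase, raises the barrier, counted from the separated molecules, by 4.8 kcal/mol.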